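`Fc1cc(F)cc([C:7]2=[CH:1][C@@H:6]3O[C@H:5]2[CH:8]=[CH:3]3)c1`

The question asks how far along its path the saddle point of this step lies, and where that position stands among the steps of its class.

The one substituent on the bicyclic reactant is a difluorophenyl group on C7, with its two fluorine atoms meta to the bond that joins the phenyl ring to C7. C7 is an alkene carbon, double-bonded to C1 and single-bonded to the bridgehead C5. C1 carries a hydrogen and is bonded to the other bridgehead, C6. C5 and C6 each carry a hydrogen, and the bridging oxygen joins them. A second link between them is formed by C8 and C3, which are doubly bonded to each other and carry one hydrogen each; C8 is bonded to C5, and C3 to C6. The reaction as drawn is `Fc1cc(F)cc([C:7]2=[CH:1][C@@H:6]3O[C@H:5]2[CH:8]=[CH:3]3)c1>>Fc1cc(F)cc(-[c:7]2[cH:1][cH:6]o[cH:5]2)c1.[CH:3]#[CH:8]`. The step drawn here, read from left to right, is a retro-Diels-Alder loss of an alkyne from a 7-oxanorbornadiene to a furan.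

Two bonds must break: C6-C3 and C5-C8. Each runs from a bridgehead to the unsubstituted alkene link, and these two breaks set C8 and C3 free as ethyne, `[CH:3]#[CH:8]`. C8-C3 rises to a triple bond. The bridging oxygen stays bonded to both C5 and C6. In the ring that remains, C6-C1 rises to a double bond, C7-C5 rises to a double bond, and C1-C7 drops to a single bond. That ring holds five atoms, four carbons and one oxygen, and it is the furan of the product, `Fc1cc(F)cc(-c2ccoc2)c1`. No bond forms between atoms that were apart in the reactant.

The two breaking bonds differ as drawn. C5 stands next to C7, the carbon that bears the difluorophenyl group, while C6 stands next to C1, which bears only a hydrogen. The difluorophenyl group stays on C7 in the product, where C7 lies between C1 and C5, one carbon removed from the oxygen. The step turns one molecule into two, the substituted furan and ethyne.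

Counted from the minimum at the reactant end of the path, the energies are electronic, at B3LYP-D3(BJ)/def2-SVP in the gas phase; how far a bond has come is measured by the share made of its change in Wiberg bond order from end to end of the path. The barrier comes to 36.8 kcal/mol, the reaction energy to +12.1 kcal/mol. At the saddle point C6-C3 measures 2.23 Å (bond order 0.36) and C5-C8 measures 2.09 Å (bond order 0.42). 60%: so far, on the mean, the two breaking bonds have come at the saddle point; over 90 steps of the class, computed alike, the median is 60%, and the middle eight tenths run from 59% to 62%: this step lies at that median. Up to a reaction energy of +11.2 kcal/mol, their median, these steps make up the less uphill half, with saddle points at a median of 60%; the other half at 61%: within a point of each other: in this class the two halves do not part; this step is of the more uphill half. Its class beside two others computed alike, in the order of their median reaction energies; each gives that median and the median of how far the bonds have come at the saddle points: a 1,3-dipolar cycloaddition of an azomethine imine to an alkyne, 57 steps: -58.7 kcal/mol, 24%; a six-electron ring closure of a dienylketene to a cyclohexa-2,4-dienone, 94 steps: -28.2 kcal/mol, 28%; this step's class, 90 steps: +11.2 kcal/mol, 60%. A next step of this step's class has 2 points to allow for around the class's median: eight of ten or more of its steps keep within that.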